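In `Fc1c(F)c(F)c([C@@H:2]2[CH2:9][C:7](c3ccccc3)=[N:8]2)c(F)c1F>>Fc1c(F)c(F)c(/[CH:2]=[N:8]\[C:7](c2ccccc2)=[CH2:9])c(F)c1F`, C2 on the left carries a pentafluorophenyl group and one hydrogen, C7 carries a phenyl group, C9 is a methylene carbon lying between C2 and C7, and N8 is bonded only to C2 and C7. The reactant thus holds a four-membered ring of C2, C9, C7 and N8, and the product is an open chain.

The step drawn here, read from left to right, is a four-electron ring opening of a 1-azetine.

What has to change on the way across? C9-C2 breaks, which opens the ring. C7-N8 drops to a single bond. N8-C2 rises to a double bond, and C9-C7 rises to a double bond, leaving C9 as a terminal methylene group.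

Where do the structures behind the energies come from? The saddle point and the minima on both sides were optimised at B3LYP-D3(BJ)/def2-SVP, and every other level named below is a single point on those structures.

That leaves three open questions. How high is the barrier at the level that found the structures? What does each of the other levels give for it? And what reaction energy belongs to each level?

Barriers are counted from the reactant at its lowest located minimum; unless something else is named they are given in electronic energy, in the gas phase, at B3LYP-D3(BJ)/def2-SVP.

The computed starting point for this ring opening is a barrier in electronic energy above the reactant at its lowest located minimum at B3LYP-D3(BJ)/def2-SVP in the gas phase that comes to 35.8 kcal/mol.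

Beside it stands a barrier in electronic energy above the reactant at its lowest located minimum at B3LYP/6-31G(d)//B3LYP-D3(BJ)/def2-SVP in the gas phase that comes to 38.0 kcal/mol. Then comes a barrier in electronic energy above the reactant at its lowest located minimum at M06-2X/6-31G(d)//B3LYP-D3(BJ)/def2-SVP in the gas phase that comes to 41.3 kcal/mol. Next comes a barrier in electronic energy above the reactant at its lowest located minimum at M06-2X/6-311+G(d,p)//B3LYP-D3(BJ)/def2-SVP in the gas phase that comes to 40.1 kcal/mol. The last entry is a barrier in electronic energy above the reactant at its lowest located minimum at ωB97M-V/def2-TZVP//B3LYP-D3(BJ)/def2-SVP in the gas phase that comes to 40.7 kcal/mol.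

What separates the ring from the open chain? The structures that found the saddle point also supply a reaction energy of -2.4 kcal/mol in electronic energy between the separate, relaxed molecules of the two sides at B3LYP-D3(BJ)/def2-SVP in the gas phase. The same order serves here, starting with a reaction energy of 5.1 kcal/mol in electronic energy between the separate, relaxed molecules of the two sides at B3LYP/6-31G(d)//B3LYP-D3(BJ)/def2-SVP in the gas phase. Next stands a reaction energy of 3.2 kcal/mol in electronic energy between the separate, relaxed molecules of the two sides at M06-2X/6-31G(d)//B3LYP-D3(BJ)/def2-SVP in the gas phase. The third entry is a reaction energy of 1.1 kcal/mol in electronic energy between the separate, relaxed molecules of the two sides at M06-2X/6-311+G(d,p)//B3LYP-D3(BJ)/def2-SVP in the gas phase. The fourth is a reaction energy of 2.7 kcal/mol in electronic energy between the separate, relaxed molecules of the two sides at ωB97M-V/def2-TZVP//B3LYP-D3(BJ)/def2-SVP in the gas phase.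

How far, then, does each barrier lie from the number of the optimisation level? Taking the levels once more in this order, set against B3LYP-D3(BJ)/def2-SVP, B3LYP/6-31G(d)//B3LYP-D3(BJ)/def2-SVP raises the barrier, counted from the reactant at its lowest located minimum, by 2.2 kcal/mol, both in electronic energy in the gas phase. Next, set against B3LYP-D3(BJ)/def2-SVP, M06-2X/6-31G(d)//B3LYP-D3(BJ)/def2-SVP raises the barrier, counted from the reactant at its lowest located minimum, by 5.5 kcal/mol, both in electronic energy in the gas phase. Then, set against B3LYP-D3(BJ)/def2-SVP, M06-2X/6-311+G(d,p)//B3LYP-D3(BJ)/def2-SVP raises the barrier, counted from the reactant at its lowest located minimum, by 4.3 kcal/mol, both in electronic energy in the gas phase. Finally, set against B3LYP-D3(BJ)/def2-SVP, ωB97M-V/def2-TZVP//B3LYP-D3(BJ)/def2-SVP raises the barrier, counted from the reactant at its lowest located minimum, by 4.9 kcal/mol, both in electronic energy in the gas phase.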